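How far along its path does the saddle point of this step lie, and does this step go with the others of its class?

Let us begin with the drawing, `CO/[CH:4]=[CH:8]/[CH2:2][SiH:9](C)C>>CO[C@@H:4]([CH:8]=[CH2:2])[SiH:9](C)C`, and read off what sits on each reacting atom. On the left, C4 carries a methoxy group through its oxygen, one hydrogen, and a double bond to C8. C8 carries one hydrogen and links C4 to C2. C2 is a methylene carbon, and its other neighbour is Si9. Si9 bears two methyl groups and one hydrogen. The silicon therefore stands at one end of a chain of three carbons, and the methoxy group stands at the other end.

The step drawn here, read from left to right, is a 1,3-silyl shift of an allylsilane.

Now go through the two sides atom by atom. The reactant is `CO/[CH:4]=[CH:8]/[CH2:2][SiH:9](C)C`, and the product is `[CH2:2]=[CH:8][C@H:4](OC)[SiH:9](C)C`. On the right, C4 holds the methoxy group, its hydrogen, C8 and Si9. Those are four different neighbours, and the drawing gives this carbon a defined configuration. C8 and C2 now form a vinyl group on C4, with C2 as its terminal methylene.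

Which bonds change? The Si9-C4 bond forms. The Si9-C2 bond breaks. The C2-C8 bond rises to a double bond, and the C8-C4 bond drops to a single bond. So one bond to silicon is made and one is lost, and the double bond moves along the chain of three carbons.

Notice also what stays in place. The two methyl groups and the hydrogen remain on Si9 on both sides of the arrow. The methoxy group remains on C4, and its carbon-oxygen bond is untouched. The chain C4, C8, C2 stays connected throughout, and the silicon is the one group that changes its carbon partner.

That leaves your question about position. Where between these two structures does the saddle point stand, how far have the two bonds to silicon come there, and where does this place the step among the others of its class?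

At B3LYP-D3(BJ)/def2-SVP in the gas phase: electronic energies, counted from the minimum at the reactant end of the path; a bond's progress is the share made of its change in Wiberg bond order between the path's two ends. 57.0 kcal/mol is the barrier, +12.1 kcal/mol the reaction energy. The saddle point has Si9-C4 at 2.32 Å (bond order 0.27) and Si9-C2 at 2.40 Å (bond order 0.20). The 45 steps of its class, computed alike, have a median of 52% for how far the two forming and breaking bonds have come at the saddle point, and eight of ten lie between 50% and 54%; here it is 55% on the mean: this step lies at the upper edge of that span, within a point of its end. Up to a reaction energy of +4.2 kcal/mol, their median, these steps make up the less uphill half, with saddle points at a median of 51%; the other half at 53%: in this class the bonds have come less far at the saddle points of the less uphill steps; this step is of the more uphill half. Three classes computed alike, in the order of their median reaction energies, each with that median and with the median of how far the bonds have come at its saddle points: 662 steps of the kind a 1,3-dipolar cycloaddition of a nitrile sulfide to an alkene: -34.8 kcal/mol, 27%; 195 steps of the kind a rearrangement of an isocyanide to a nitrile: -19.3 kcal/mol, 61%; this step's own class, 45 steps: +4.2 kcal/mol, 52%. In 0 of every 100 steps of this step's class the bond that stands in Si9-C4's place is further along at the saddle point than the one in Si9-C2's, in 100 the other way round; in 0 the two are level or no call can be made; in this step Si9-C2 is the further along. A next step of this step's class has 2 points to allow for around the class's median: eight of ten or more of its steps keep within that; less far the less uphill that next step is. At the more reliable ωB97M-V/def2-TZVP the median reaction energy for the 1,3-dipolar cycloaddition of a nitrile sulfide to an alkene would be about -45 kcal/mol in place of -34.8 kcal/mol.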